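`C[S@@:7](=[O:6])[CH2:4][CH2:5]c1ccc(C#N)cc1`

Sulfur S7 carries a methyl group, O6 and the methylene carbon C4. Next to C4 stands C5, which carries H5, one further hydrogen and a benzene ring with a cyano group para to the chain. The reaction as drawn is `C[S@@:7](=[O:6])[CH2:4][CH2:5]c1ccc(C#N)cc1>>C[S:7][OH:6].N#Cc1ccc([CH:5]=[CH2:4])cc1`.

As drawn, from left to right, this step is a sulfoxide syn elimination.

What stands on each side? The left side holds one molecule, the sulfoxide `C[S@@:7](=[O:6])[CH2:4][CH2:5]c1ccc(C#N)cc1`, with a two-carbon chain between S7 and the ring. The right side holds two molecules: `C[S:7][OH:6]`, in which S7 carries the methyl group and O6, and O6 carries the former H5; and `C=Cc1ccc(C#N)cc1`, a styrene bearing the cyano group para to its vinyl group.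

Which bonds are gone, and which are new? C4-S7 breaks. H5-C5 breaks and H5-O6 forms, as H5 passes from C5 to O6. C5-C4 rises to a double bond. Between sulfur and oxygen, the drawing has a double bond on the left and a single bond on the right.

What do the reacting atoms carry on the right? C4 is a methylene end, C5 has one hydrogen beside the ring, and S7, drawn as a stereocentre on the left, has two neighbours.

A reaction energy is the difference between the separate, relaxed molecules of the two sides; the two levels differ in how the energy is computed, not in the structures: the geometries are those of B3LYP-D3(BJ)/def2-SVP; all energies are electronic energies in the gas phase. This step's reaction energy is 3.9 kcal/mol at B3LYP/def2-SVP and 11.0 kcal/mol at B3LYP-D3(BJ)/def2-SVP; that is a shift of +7.1 kcal/mol. Among the 87 steps counted for this class, the shift has its median at +7.5 kcal/mol; +6.2 kcal/mol to +11.4 kcal/mol holds eight of ten; this step, one of those counted, lies inside that span. With a further step of this class in hand, add 7.5 kcal/mol to its reaction energy at B3LYP/def2-SVP to estimate the one at B3LYP-D3(BJ)/def2-SVP, with a margin of 3.9 kcal/mol, that span's farthest reach from its median; such a margin covers the move from one level to the other and says nothing of the error left at the second. Worked on this step, 3.9 kcal/mol plus 7.5 kcal/mol makes 11.4 kcal/mol; the calculation at B3LYP-D3(BJ)/def2-SVP has 11.0 kcal/mol; the difference, 0.4 kcal/mol, is inside the margin. The def2-SVP basis is too small for the bonds of oxidised sulfur. B3LYP-D3(BJ)/def2-SVP puts this step's reaction energy too low: on the same geometries ωB97M-V/def2-TZVP gives +18.3 kcal/mol.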